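How high is the barrier in this step: `[CH:4](CN(C(=O)c1cn(C)nc1C(F)(F)F)c1[c:1]csc1C(C)C)=[CH2:9]>>CC(c1sc[c:1]2[C@H:4](CN(C(c3cn(nc3C(F)(F)F)C)=O)c21)[CH2:9])C`?

This is a five-membered ring closure by an aryl radical on an allyl group.

What do the structures demand? In the reactant, C1 is a carbon of the thiophene ring and carries the unpaired electron. The ring carbon next to it bears the nitrogen, and that nitrogen holds two groups: an acyl group with a pyrazole ring, and the allyl group. In the allyl group, a methylene links the nitrogen to C4, and C4 is doubly bonded to the terminal carbon C9.

Which bonds change? The new bond C4-C1 forms, and no bond breaks as drawn. C9-C4 drops to a single bond. In the product, the unpaired electron stands on C9, a methylene group outside the new ring.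

What does the saddle point look like? How far apart are C4 and C1 there, and what has become of the double bond? The optimised structure has C4-C1 of length 2.27 Å at the transition state and C9-C4 at 1.35 Å in the transition state.

How do these lengths compare with the two minima? The computation gives C9-C4 at 1.32 Å at the reactant end of the path and C9-C4 at 1.48 Å at the end of the path. The new bond appears as C4-C1 at 1.51 Å at the product end of the path.

Now the energies. For these, barriers start from the minimum at the start of the path, in gas-phase electronic energy. The origin of the energies and geometries is a neural network potential, OrbMol v2.

What does the climb to this saddle point cost? This step has a barrier of 3.8 kcal/mol. The path was followed from one initial conformer.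

And how do the two minima stand to each other? The step comes out with a reaction energy of -33.8 kcal/mol, between the two end minima. The potential was built to copy ωB97M-V in def2-TZVPD.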